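Let us start with what the forecaster has in front of it: the structures, the bonds that change, the level, the medium and the question asked. It has no number of the calculation, so everything it says has to come from the drawing. We put the step on the board as it was given: `CC(C)(C)OC(=O)[CH:6]=[N+:8]=[N-:9].FC(F)C[C:7]#[CH:3]>>CC(C)(C)OC(=O)[C@H:6]1[N:8]=[N:9][CH:3]=[C:7]1CC(F)F`.

As drawn, from left to right, this step is a 1,3-dipolar cycloaddition of a diazo compound to an alkyne.

Partner A is `CC(C)(C)OC(=O)[CH:6]=[N+:8]=[N-:9]`, which bears C6, N8 and N9, and partner B is `[CH:3]#[C:7]CC(F)F`, which bears C3 and C7.

Let us read the drawing together. C6 carries the ester group, C7 carries the difluoroethyl chain, and C3 is the terminal alkyne carbon with its hydrogen. The new bonds C6-C7 and N9-C3 close a ring of five atoms: C6, N8, N9, C3 and C7. In the drawn product, N8 and N9 share a double bond, and so do C3 and C7, while C6-N8 has dropped from a double to a single bond.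

Now we follow the forecaster's reasoning. The forecaster reasoned that the ester group would make partner A electron-poor. The forecaster judged partner B roughly neutral. The forecaster concluded that neither partner would strongly activate the other. A barrier in the range for diazo esters meeting unactivated alkynes would go with that mismatch.

Next come the two new bonds. The forecaster reasoned that the nucleophilic diazo carbon C6 would reach for the more electrophilic C7. The forecaster expected N9-C3 to stand longer than C6-C7 at the transition state. The forecaster guessed a length for each of the two.

Last comes the look of the transition state. The forecaster expected a strongly exothermic step since two pi bonds would become two sigma bonds. An early transition state should go with that.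

Now we leave the forecaster and take up the calculation, beginning with the frontier orbitals of the two partners. The gap from the HOMO of partner B to the LUMO of partner A at B3LYP-D3(BJ)/def2-SVP, 5.8 eV, is smaller than the gap from the HOMO of partner A to the LUMO of partner B at B3LYP-D3(BJ)/def2-SVP, 7.4 eV.

Before any energy goes on the board, we fix one convention: energies are given in electronic energy at ωB97M-V/def2-TZVP//B3LYP-D3(BJ)/def2-SVP in the gas phase and a barrier is counted from the separated molecules, unless something else is named. Across the whole step we have a -50.1 kcal/mol reaction energy in electronic energy between the separate, relaxed molecules of the two sides at ωB97M-V/def2-TZVP//B3LYP-D3(BJ)/def2-SVP in the gas phase.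

What does it cost to reach the saddle point? We begin with the two partners taken apart. The electronic distortion energy of partner A at B3LYP-D3(BJ)/def2-SVP in the gas phase, 21.5 kcal/mol, is larger than that of partner B, 11.7 kcal/mol. For the pair, the calculation then gives an electronic interaction energy of -20.0 kcal/mol between the two distorted partners at the transition state at B3LYP-D3(BJ)/def2-SVP in the gas phase.

How high is the climb? The geometry's own functional gives a barrier of 13.1 kcal/mol in electronic energy above the separated molecules at B3LYP-D3(BJ)/def2-SVP in the gas phase. Our working figure for the climb is a barrier of 18.4 kcal/mol in electronic energy above the separated molecules at ωB97M-V/def2-TZVP//B3LYP-D3(BJ)/def2-SVP in the gas phase. The blind forecast of 16.5 kcal/mol for the barrier in electronic energy above the separated molecules at ωB97M-V/def2-TZVP//B3LYP-D3(BJ)/def2-SVP in the gas phase was 1.9 kcal/mol too low, which counts as a hit.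

Now we turn to the geometry. Along the path the bonds change in one stage. The optimised saddle point has C6-C7 at 2.24 Å at the transition state. The forecast of 2.25 Å for C6-C7 was 0.01 Å too long, which counts as a hit.

The second new bond appears in the same structure with N9-C3 at 2.21 Å. The forecast of 2.50 Å for N9-C3 was 0.29 Å too long.

That leaves the electrons, and we need one more convention for them: the charges are IAO charges and the bond orders are of Wiberg's kind, in the IAO basis, at B3LYP-D3(BJ)/def2-SVP. Between the partners, partner A has given up 0.07 e of charge at the transition state, and partner B has taken up 0.07 e of charge at the transition state.

How far have the bonds come? The bond order of C6-C7 at the transition state, 0.31, and that of N9-C3, 0.31, are about the same. Among the bonds already present in the partners, the saddle point has a C6-N8 bond order of 1.25 at the transition state, a C7-C3 bond order of 2.52 and an N8-N9 bond order of 2.30. C6-C7 has made 31% of its change in bond order, and N9-C3 has made 28% of its change in bond order. The two forming bonds have made 29% of their change in bond order on average. The blind forecast that the transition state would be early holds: this is an early transition state.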